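In `[H]/N=C\C[CH:1]([OH:3])[N:5](C)C` the carbon C1 bears four things: the hydrogen H1, the hydroxyl group with O3, the dimethylamino nitrogen N5, and a methylene group that leads on to the imine end of the chain. The products are `[H]/N=C\C/[C-:1]=[O+:3]/[H]` and the amine `C[NH:5]C`.

Which bonds must change? C1-H1 breaks, C1-N5 breaks, and N5-H1 forms, so H1 leaves with the nitrogen. C1 keeps two neighbours, the methylene carbon and O3, and it is drawn with a double bond to O3 and formal charges on both atoms. The three reacting atoms C1, N5 and H1 make up a ring of three at the transition state. The imine group is not among the reacting atoms.

What would one expect from these structures alone? The forecaster reasoned that the two-coordinate carbon product should lie high above the starting compound, which is saturated at C1. It reasoned that the reverse reaction, the addition of this carbon across the N-H bond of the amine, should cost almost nothing. The forward barrier was therefore expected to be the reaction energy plus an increment, and the transition state was expected to be late. The forecaster pictured the reverse reaction as nitrogen binding to carbon and then handing over its hydrogen. Read forward, the hydrogen should then move across while the carbon-nitrogen bond only stretches, and the amine should depart afterwards. The forecaster concluded that hydrogen motion and heavy-atom separation would be decoupled, so that the path should show two stages.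

Two conventions are needed to follow the path. For the energies, energies are given in electronic energy at B3LYP-D3(BJ)/def2-SVP in the gas phase, unless something else is named, and a barrier is counted from the minimum at the reactant end of the path. For the bonds, the bond orders are of Wiberg's kind, in the IAO basis and the charges are IAO charges.

Where do the three reacting atoms stand near the start of the stretch? The thing to look at is the distance from N5 to H1 beside the two bonds that C1 still has to them: at 6% of the stretch of the path in which the bonds change the electronic energy at B3LYP-D3(BJ)/def2-SVP in the gas phase is 23.0 kcal/mol above the minimum at the reactant end of the path, with N5-H1 at 2.21 Å (bond order 0.00), C1-H1 at 1.10 Å (0.94), C1-N5 at 1.75 Å (0.86).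

Where is the top of the path? The calculation finds that the transition state lies at 67% of the stretch of the path in which the bonds change. The same three contacts in the ring are to be read there again: at 67% of the stretch of the path in which the bonds change the electronic energy at B3LYP-D3(BJ)/def2-SVP in the gas phase is 74.3 kcal/mol above the minimum at the reactant end of the path, with N5-H1 at 1.31 Å (bond order 0.34), C1-H1 at 1.24 Å (0.58), C1-N5 at 2.22 Å (0.56).

How do the two breaking bonds and the forming bond compare at this point? According to the calculation, at the transition state, C1-N5 is further along than N5-H1, and C1-N5 is further along than C1-H1 at the transition state.

How high is the climb? The calculation gives a barrier of 74.3 kcal/mol in electronic energy above the minimum at the reactant end of the path at B3LYP-D3(BJ)/def2-SVP in the gas phase, and on the same geometries it gives a barrier of 80.7 kcal/mol in electronic energy above the minimum at the reactant end of the path at ωB97M-V/def2-TZVP//B3LYP-D3(BJ)/def2-SVP in the gas phase. On the height: the blind forecast of 65.0 kcal/mol for the barrier in electronic energy above the minimum at the reactant end of the path at B3LYP-D3(BJ)/def2-SVP in the gas phase came out 9.3 kcal/mol too low.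

What of the place of the transition state? On this point, the blind forecast that the transition state would be late does not hold: judged by how far the bond changes have come, the transition state is central.

Does the path divide? On its shape, the forecast that the path would run in two stages does not hold: the path has a single stage.

There remains the sequence of hydrogen transfer and amine departure. On the sequence: the forecast that N5-H1 would change before C1-N5 along the path is one that the numbers lean against: they put C1-N5 ahead, though not by enough on every measure for a firm call.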